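Exam question: along what path does the reaction `C#[C:2][C@@H:7](C)[NH:5][C:3](C)=O>>[H]/[N:5]=[CH:7]/C.C#[C:2][C:3](C)=O` run, how high is its barrier, and in what sequence do its bonds change?

Answer: start with the groups on the reacting atoms. C7 is a stereogenic carbon that carries a hydrogen, a methyl group, the ethynyl group through its inner carbon C2, and the nitrogen N5. N5 carries one hydrogen and links C7 to C3. C3 is the carbonyl carbon of an acetyl group, with a methyl group and the oxygen on it, so N5 and C3 belong to an amide. C2 is bonded to C7 and triply bonded to the terminal alkyne carbon, and as drawn it has no bond to C3. The right-hand side holds two molecules: `[H]/[N:5]=[CH:7]/C`, with N5 doubly bonded to C7, and `C#[C:2][C:3](C)=O`, with C2 bonded to C3. Comparing the two sides, C3-C2 forms, C7-C2 breaks and N5-C3 breaks, while C7-N5 rises to a double bond. So the ethynyl group passes from C7 to C3 in the same step that divides the molecule in two. In the transition state the reacting atoms C7, C2, C3 and N5 form a ring of four atoms.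

From such a ring one would expect poorly matched electron flow and a barrier above those of ordinary six-center fragmentations. The forecaster reasoned that the alkyne should lean toward C3 and help a little. It reasoned that the carbonyl carbon should be a willing acceptor. The forecaster judged the barrier by weighing the four-membered ring against this help. The forecaster thought that the nitrogen should be a poor leaving group until C3 had become tetrahedral. It expected C3-C2 to be substantially built before N5-C3 gave way. The forecaster pictured two phases: a first in which C2 would bridge C7 and C3, and a second behind the saddle in which the amide bond would snap. It reasoned that the transition state should sit near the middle of the path, neither reactant-like nor product-like.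

Now follow the path from the reactant end. What follows is electronic energy at B3LYP-D3(BJ)/def2-SVP in the gas phase wherever nothing else is named, with each barrier counted from the minimum at the reactant end of the path. By bond order is meant the Wiberg bond order in the IAO basis, by charge the IAO charge. Three bonds are the ones to watch: C3-C2, the bond to be formed, and C7-C2 and N5-C3, the bonds to be lost. Each is read by its length and its bond order, beginning near the start of the stretch in which they change. 2% into the stretch of the path in which the bonds change, the electronic energy at B3LYP-D3(BJ)/def2-SVP in the gas phase stands at 37.5 kcal/mol above the minimum at the reactant end of the path; C3-C2 is 2.73 Å long (bond order 0.00), C7-C2 is 1.56 Å long (0.94), N5-C3 is 1.40 Å long (1.08).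

Where does the transition state lie? The transition state comes at 51% of the stretch of the path in which the bonds change. The blind forecast that the transition state would be central holds: judged by how far the bond changes have come, the transition state is central.

Next, look at C3-C2, C7-C2 and N5-C3 near that summit, in the ring of four atoms. 50% into the stretch of the path in which the bonds change, the electronic energy at B3LYP-D3(BJ)/def2-SVP in the gas phase stands at 83.5 kcal/mol above the minimum at the reactant end of the path; C3-C2 is 2.32 Å long (bond order 0.26), C7-C2 is 2.58 Å long (0.11), N5-C3 is 1.53 Å long (0.82). The point at 50% of that stretch is not the path's end: its energy stands 54.4 kcal/mol above the minimum at the product end of the path. The step as a whole has a reaction energy of 29.1 kcal/mol in electronic energy between the minima at the two ends of the path at B3LYP-D3(BJ)/def2-SVP in the gas phase.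

How high is the summit itself? The climb comes out as a barrier of 83.6 kcal/mol in electronic energy above the minimum at the reactant end of the path at B3LYP-D3(BJ)/def2-SVP in the gas phase. Beside it stands a barrier of 84.2 kcal/mol in electronic energy above the minimum at the reactant end of the path at ωB97M-V/def2-TZVP//B3LYP-D3(BJ)/def2-SVP in the gas phase. As for the height of the summit, the blind forecast of 52.0 kcal/mol for the barrier in electronic energy above the minimum at the reactant end of the path at B3LYP-D3(BJ)/def2-SVP in the gas phase lies 31.6 kcal/mol under the calculated value.

Do the bonds change together or one after the other? Take C7-C2 as the reference and compare each of the other two bonds with it. Along the path C3-C2 lags behind C7-C2, and along the path C7-C2 changes before N5-C3. The pair left over is C3-C2 and N5-C3. The blind forecast that C3-C2 would change before N5-C3 along the path stays open: the calculation does not settle it.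

How many stages does the path have? The forecast that the path would run in two stages does not hold: the path has a single stage.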